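Draw the two partners and look at what sits on each reacting atom. In `C/[N:6]=[N+:5](\C)[N-:3]C(=O)C(F)(F)F` three nitrogens run in a chain. N6 carries a methyl group, the central N5 carries a methyl group and the formal plus charge, and N3 carries the formal minus charge and a trifluoroacetyl group. In `c1csc([C:4]#[CH:7])c1` the triple bond C4-C7 has a thienyl ring on C4 and a bare hydrogen on C7.

The two ends of the nitrogen chain have to bond to the two ends of the triple bond, and that closes a five-membered ring. Two new bonds form, and there are two ways to pair the ends. Which carbon goes to which nitrogen? Path 2 is `C/[N:6]=[N+:5](\C)[N-:3]C(=O)C(F)(F)F.c1csc([C:4]#[CH:7])c1>>C[N:6]1[N:5](C)[N:3](C(=O)C(F)(F)F)[CH:7]=[C:4]1c1cccs1`, where N6-C4 and N3-C7 form. Path 1 is `C/[N:6]=[N+:5](\C)[N-:3]C(=O)C(F)(F)F.c1csc([C:4]#[CH:7])c1>>C[N:6]1[N:5](C)[N:3](C(=O)C(F)(F)F)[C:4](c2cccs2)=[CH:7]1`, where N6-C7 and N3-C4 form. On both paths N6-N5 drops to a single bond and C4-C7 drops to a double bond.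

The forecaster reasoned that the trifluoroacetyl group would pull negative charge from the nitrogen chain into the carbonyl, and that this would make the chain the electron-poor partner. It thought that the thienyl alkyne would be the electron-rich partner, with its filled orbital largest on C7. The forecaster argued that the empty orbital of the chain would be largest on N6, at the end remote from the acyl group, and that matching these two ends would join N6 to C7. The forecaster reasoned that path 1 would pay a price for setting the acylated N3 beside the thienyl-bearing C4, and that the long forming bonds would soften this. It expected that conjugation of the thienyl ring through C4 with the acylated nitrogen would help path 1 as well. The forecaster judged that the orbital matching would outweigh the price, and that path 1 would have the lower barrier.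

What follows is electronic energy at ωB97M-V/def2-TZVP on geometries from B3LYP-D3(BJ)/def2-SVP in the gas phase wherever nothing else is named, with each barrier counted from the separated molecules. Now the barriers. The blind forecast that path 1 would have the lower barrier does not hold: the barrier in electronic energy above the separated molecules at ωB97M-V/def2-TZVP//B3LYP-D3(BJ)/def2-SVP in the gas phase on path 2, 12.1 kcal/mol, and that on path 1, 13.1 kcal/mol, are about the same.

Bond orders are Wiberg bond orders in the IAO basis and charges are IAO charges, at B3LYP-D3(BJ)/def2-SVP. Now to the saddle points. On path 2 the reacting atoms form a ring of five, and N3-C7 at the transition state of path 2, 2.04 Å, is shorter than N6-C4, 2.28 Å. Path 1 has its own ring of five reacting atoms, and N6-C7 at the transition state of path 1, 1.99 Å, is shorter than N3-C4, 2.42 Å.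

Put as a single gap, the barrier in electronic energy above the separated molecules at ωB97M-V/def2-TZVP//B3LYP-D3(BJ)/def2-SVP in the gas phase of path 1 and that of path 2 lie 1.0 kcal/mol apart, which counts as about the same. Path 2 and path 1 lie too close to name a winner.

As for where along the path these saddle points sit, the transition state is early in both paths. N3 bears the trifluoroacetyl group on both paths. Side by side, the charge on N3 at the transition state of path 2, -0.23 e, is more positive than that at the transition state of path 1, -0.27 e. The two alkyne carbons are the next atoms to compare. On the carbon with only hydrogen, the calculation has C7 with a charge of -0.14 e at the transition state of path 2 and C7 with a charge of -0.20 e at the transition state of path 1. On the thienyl-bearing carbon, the pair is C4 with a charge of -0.05 e at the transition state of path 2 and C4 with a charge of -0.02 e at the transition state of path 1.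

Past the saddle points lie the two products. Each is a five-membered ring of three nitrogens and two carbons, and they differ in where the thienyl ring sits: on the carbon next to N6 from path 2, on the carbon next to N3 from path 1. For these two, the reaction energy in electronic energy between the separate, relaxed molecules of the two sides at ωB97M-V/def2-TZVP//B3LYP-D3(BJ)/def2-SVP in the gas phase on path 2, -64.0 kcal/mol, is lower than that on path 1, -60.4 kcal/mol.

For the method behind the geometries, the barrier in electronic energy above the separated molecules at B3LYP-D3(BJ)/def2-SVP in the gas phase on path 2, 5.3 kcal/mol, and that on path 1, 5.0 kcal/mol, are about the same.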